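Groups first: in `[H]/N=[CH:3]/[O:1][C:7](=C)[NH:2]C` C7 carries a methylene end and is joined to O1 and N2, N2 carries a methyl group and one hydrogen, and C3 carries one hydrogen and a double bond to an imine nitrogen that bears its own hydrogen. The step as drawn is `[H]/N=[CH:3]/[O:1][C:7](=C)[NH:2]C>>[H]/N=[CH:3]/[NH:2]C.C=[C:7]=[O:1]`. The class of this step gathers steps that start from one molecule, drawn from two public data sets and recomputed alike, in each of which, as here, a carbon-nitrogen bond forms, a carbon-nitrogen bond breaks, a carbon-oxygen bond breaks and a carbon-oxygen single bond becomes a double bond. In the steps of one class the same bonds change and the same ones share an atom; the members have at most 10 non-hydrogen atoms.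

One neutral open-chain molecule splits into two here. The chain C3, O1, C7, N2 runs through the middle of the reactant, with C3 and N2 at its two ends. Note that C3 and C7 each start with one oxygen and one nitrogen on them. The new N2-C3 bond links the two ends of that chain. C3-O1 breaks and N2-C7 breaks, and these two losses cut the molecule in two. C7-O1 rises to a double bond. At the saddle point the reacting atoms N2, C3, O1 and C7 form a ring of four atoms. New in `[H]/N=[CH:3]/[NH:2]C`: C3 now bears two nitrogens, N2 and the imine nitrogen. New in `C=[C:7]=[O:1]`: C7 has lost N2 and bears a double bond to O1 beside the double bond to its methylene end.

The geometries come from B3LYP-D3(BJ)/def2-SVP; the barriers, electronic energies in the gas phase, count from the minimum at the reactant end of the path. -0.5 kcal/mol: by so much this step's barrier moves from B3LYP-D3(BJ)/def2-SVP, 41.3 kcal/mol, to ωB97M-V/def2-TZVP, 40.8 kcal/mol. In its class, 128 steps computed alike, the same change comes to +1.0 kcal/mol in the median and to between -1.4 kcal/mol and +4.9 kcal/mol in eight of ten: this step lies inside that span. Here the allowance outweighs the class's median move, +1.0 kcal/mol; for a next step of this class computed alike, add the class's median to its barrier at B3LYP-D3(BJ)/def2-SVP and allow 3.9 kcal/mol either way for the barrier at ωB97M-V/def2-TZVP: eight of ten or more of the counted steps lay inside. With nothing added this step's barriers at B3LYP-D3(BJ)/def2-SVP and at ωB97M-V/def2-TZVP lie 0.5 kcal/mol apart; the class's median added gives a sum of 42.3 kcal/mol, 1.5 kcal/mol away: within the allowance; on this step the median added makes the miss larger, not smaller. This step belongs to the 128 steps counted.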